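Student: What changes in this molecule, bond by bond, when it splits into two products?

Tutor: Start with the groups on the reacting atoms, as the reaction draws them: `CC(C)[C@H:4](C)[CH2:8][N+:3](C)(C)[O-:9]>>CC(C)[C:4](C)=[CH2:8].C[N:3](C)[OH:9]`. As drawn, from left to right, this step is a Cope elimination. On the left stands a single molecule, an amine oxide. N3 carries a formal positive charge and is bonded to two methyl groups, to O9 and to the methylene carbon C8. O9 carries a formal negative charge and is bonded to N3 alone. Next to C8 stands C4, which bears H4, a methyl group and an isopropyl group, and which is a stereocentre as drawn. On the right stand two neutral molecules: the alkene `[CH2:8]=[C:4](C)C(C)C` and the hydroxylamine `C[N:3](C)[OH:9]`. Two bonds break and one forms. H4 passes from C4 to O9, so the H4-C4 bond breaks and the H4-O9 bond forms. The C8-N3 bond breaks, which parts the nitrogen fragment from the carbon chain. The C4-C8 bond rises to a double bond.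

The zero of every barrier is the reactant at its lowest located minimum; barriers are told in electronic energy, at B3LYP-D3(BJ)/def2-SVP; nothing was optimised in a solvent model: the gas-phase geometries are kept, and the energy in such a model is computed on them as they are. This step has a barrier of 24.0 kcal/mol in a conductor-like polarizable continuum model of acetonitrile and one of 23.0 kcal/mol in the SMD (solvation model based on density) continuum model of acetonitrile: a change of -1.0 kcal/mol. Looking at all 64 counted steps of this class, the median of the shifts is -1.2 kcal/mol, and -1.6 kcal/mol to -0.8 kcal/mol is the span of eight in ten; this step is one of the counted; it lies within that span. As for a further step of this class, take 1.2 kcal/mol off its barrier in the conductor-like model of acetonitrile to estimate the one in the SMD model of acetonitrile; the margin that goes with the estimate is 0.4 kcal/mol (so far does the span reach from its median); no error of a continuum model is in that margin, only the spread of the shift. With this step's own numbers the rule reads 24.0 kcal/mol less 1.2 kcal/mol, or 22.8 kcal/mol; the calculation in the SMD model of acetonitrile gives 23.0 kcal/mol, so that 0.2 kcal/mol lies between the two, inside the margin; without the 1.2 kcal/mol of the rule the gap is 1.0 kcal/mol. On the same geometries the more reliable ωB97M-V/def2-TZVP puts this step's gas-phase barrier 8.9 kcal/mol higher than B3LYP-D3(BJ)/def2-SVP does.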